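The forecaster could see the drawn structures of both sides, the bonds that change, the level and the medium; it could see no energy, length or bond order of the calculation. The step is drawn as `[c:5]1([O-:2])cc(-c2c(cccc2)F)nc2n1nc(c2[N+](=O)[O-])N.[CH3:6][Cl:4]>>c1[c:5](n2c(c(c(n2)N)[N+](=O)[O-])nc1-c1ccccc1F)[O:2][CH3:6].[Cl-:4]`. The drawing shows a halide displacement at carbon by an aryloxide. In the drawing, O2 stands on C5 of a fused bicyclic ring system and carries the formal negative charge. The same ring system bears an amino group, a nitro group and a fluorophenyl ring. In the chloromethane, C6 is bonded to Cl4. Between the two sides, O2-C6 forms and C6-Cl4 breaks, and Cl4 appears as chloride.

The forecaster pictured O2 attacking C6 from the side opposite Cl4. It reasoned that the charge of O2 would spread through C5 into the electron-poor fused rings and on into the nitro group. The forecaster concluded that this oxide should be a poor nucleophile, much less basic than a simple phenoxide. It argued that this loss of nucleophilicity should raise the transition state over that of a simple phenoxide. The forecaster assumed an attractive well below the separate molecules and a central barrier above that well; it expected the transition state to lie above the separate molecules. The forecaster reasoned that so weak a nucleophile should give a fairly late transition state. It expected a well stretched C6-Cl4 bond and a fairly advanced O2-C6 bond.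

Behind the coordinates and energies stands OrbMol v2, which is a neural network potential. Barriers count from the separate molecules, in gas-phase electronic energy, where nothing else is named. For the substrate and the chloromethane, the computation finds a 17.6 kcal/mol barrier. The blind forecast of 14.0 kcal/mol for the barrier came out 3.6 kcal/mol too low. The path was followed from one initial conformer.

The optimised transition state has O2-C6-Cl4 at 178° at the saddle. GFN2-xTB yielded charges and Wiberg bond orders. At the same saddle point, the reacting atoms show a bond order of 0.46 for O2-C6 at the saddle, a bond order of 0.41 for C6-Cl4 and a bond order of 1.40 for C5-O2. As for charge, the substrate has given up charge at the saddle point, and the chloromethane has taken up charge at the transition state.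

Turning to the breaking bond, the reactant has C6-Cl4 measuring 1.80 Å at the start of the path, and the saddle point has C6-Cl4 at 2.37 Å at the saddle. The guess of 2.17 Å for C6-Cl4 turned out 0.20 Å too short. For the bond that forms, the product has O2-C6 of length 1.45 Å at the path's product end, and the transition state has O2-C6 measuring 1.86 Å in the transition state. The guess of 1.93 Å for O2-C6 proved 0.07 Å too long. The potential approximates ωB97M-V in def2-TZVPD.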